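`C[C:6](C)=[N:5][C:4](=O)[N:3](C)C`

What has to happen for C6-N3 to be made and N3-C4 to be broken, and how far does the barrier of such a step depend on the kind of calculation? Start with the step as drawn: `C[C:6](C)=[N:5][C:4](=O)[N:3](C)C>>C[C:6](C)([N:5]=[C:4]=O)[N:3](C)C`. The steps of one class all share one pattern of changing bonds between the same elements; in this step a carbon-nitrogen bond forms, a carbon-nitrogen bond breaks, a carbon-nitrogen single bond becomes a double bond and a carbon-nitrogen double bond becomes a single bond; the members are steps that start from one molecule, taken from a public data set and computed anew. Membership goes by the changing bonds and by which of them share an atom, not by what else the molecule bears; the largest member has 10 non-hydrogen atoms.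

Let us read the reactant atom by atom, patiently. It is an open chain with no ring in it. C6 carries two methyl groups and a double bond to N5. N5 has a single bond to C4. C4 is a carbonyl carbon, and its third neighbour is N3, a nitrogen with two methyl groups of its own. Now take the changes. In this step C6-N3 forms, N3-C4 breaks, C6-N5 drops to a single bond and N5-C4 rises to a double bond. All four of these bonds lie among the same four atoms: C6, N5, C4 and N3. At the transition state these reacting atoms form a ring of four atoms. The product is an isocyanate: C6 now bears two methyl groups, N5 and N3; N3 bears C6 and its two methyl groups; N5 bears C6 and C4; and C4 bears N5 and the oxygen, each by a double bond.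

On geometries from B3LYP-D3(BJ)/def2-SVP throughout: electronic energies in the gas phase, with barriers from the minimum at the reactant end of the path. At B3LYP-D3(BJ)/def2-SVP this step's barrier is 43.3 kcal/mol, at ωB97M-V/def2-TZVP 42.6 kcal/mol: a move by -0.7 kcal/mol. Over 116 steps of the class, computed alike, that change has a median of -1.3 kcal/mol; its middle eight tenths run from -3.4 kcal/mol to +0.4 kcal/mol: this step lies inside that span. A median move of -1.3 kcal/mol is less than the scatter around it: the allowance counts for more than the median; take the barrier at B3LYP-D3(BJ)/def2-SVP of a next step computed alike and add the median of its class; the barrier at ωB97M-V/def2-TZVP should lie within 2.1 kcal/mol of that: in the class itself that held for eight of ten or more of the steps. 0.7 kcal/mol is this step's miss with nothing added, 0.6 kcal/mol its miss with the median added (43.3 kcal/mol gives 42.0 kcal/mol, against 42.6 kcal/mol at ωB97M-V/def2-TZVP); the second is within the allowance. This step is itself among the 116 steps counted.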